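Start with what the forecaster had in front of it: the structures, the bonds that change, the level, the medium and the question. It had no number of the calculation. So what does the drawing hold?

The drawn step is `C[Si](C)(C)O/[C:7]([C:2](C)=[O:3])=[C:6](\C)[CH3:9]>>C[Si](C)(C)O/[C:7](=[C:2](\C)[OH:3])[C:6](C)=[CH2:9]`.

On the left, C2 is a carbonyl carbon double-bonded to O3, and it is joined to C7, which bears the silyloxy group. C7 is double-bonded to C6, and C6 carries two methyl groups, one of them C9 with H9 on it. On the right, the former H9 is bonded to O3, and C9 is a methylene end. Reading the two sides against each other, H9-C9 breaks and H9-O3 forms. C9-C6 and C7-C2 rise to double bonds, while C6-C7 and C2-O3 drop to single bonds. The drawing gives no distance and no energy.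

As drawn, from left to right, this step is a [1,5] sigmatropic shift of hydrogen from a methyl group, cis to the carbonyl group, to the oxygen of an enone or enal, giving a dienol.

What could be reasoned from this alone? The forecaster reasoned that the carbon-hydrogen bond of the methyl group would have to be stretched a long way before the oxygen-hydrogen bond could compensate. The forecaster judged that the silyloxy group on C7 would give the step slight electronic help. The forecaster inferred its figure for the barrier from these two points. The forecaster reasoned that the dienol should lie uphill of a reactant with a strong carbonyl bond. The forecaster concluded that an uphill step would have a late transition state. It expected the hydrogen to stand closer to oxygen than to carbon. It also expected the carbon-hydrogen distance to be stretched well beyond its bonded value and the oxygen-hydrogen distance to be already contracted.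

Each of those claims needs its own number. Where is H9 at the saddle point? For the bond that breaks, the calculation has H9-C9 measuring 1.09 Å at the reactant end of the path and H9-C9 measuring 1.41 Å at the transition state. The forecast of 1.42 Å for H9-C9 is 0.01 Å longer than the calculated value and counts as a hit.

And the bond that forms? The path ends with H9-O3 measuring 0.97 Å at the product end of the path, and the saddle point has H9-O3 measuring 1.22 Å at the transition state. The forecast of 1.22 Å for H9-O3 is exactly the calculated value and counts as a hit.

Distances are one measure and bond orders another, and for the second, charges are IAO charges and bond orders are Wiberg bond orders in the IAO basis, at B3LYP-D3(BJ)/def2-SVP. The computed saddle point has H9-C9 with a bond order of 0.42 at the transition state and H9-O3 with a bond order of 0.44. Along the chain of heavy atoms stand C9-C6 with a bond order of 1.36 and C6-C7 with a bond order of 1.34. Next to these come C7-C2 with a bond order of 1.32 and C2-O3 with a bond order of 1.38.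

What do the two bonds to H9 show when each is counted from end to end? H9-C9 has made 57% of its change in bond order, and H9-O3 has made 53% of its change in bond order. The two forming and breaking bonds have made 55% of their change in bond order on average. At the transition state, H9-C9 and H9-O3 are about equally far along. As for the position of the saddle point, the blind forecast that the transition state would be late does not hold: the saddle point is central. The path has a single stage.

What is the moving atom carrying? The calculation assigns 0.17 e on H9 at the reactant end of the path and 0.27 e on H9 at the transition state. At the atom it leaves, the values are -0.40 e on C9 at the reactant end of the path and -0.46 e on C9 at the transition state. At the atom it reaches, they are -0.42 e on O3 at the reactant end of the path and -0.44 e on O3 at the transition state.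

Energies remain to be asked about. Unless the sentence names something else, read every energy as electronic energy at ωB97M-V/def2-TZVP on geometries from B3LYP-D3(BJ)/def2-SVP in the gas phase and every barrier as measured from the minimum at the reactant end of the path. What does the whole step cost? The two ends differ by a reaction energy of 11.8 kcal/mol at ωB97M-V/def2-TZVP//B3LYP-D3(BJ)/def2-SVP in the gas phase, in electronic energy, between the minima at the two ends of the path.

Does a surrounding medium move the barrier? At B3LYP-D3(BJ)/def2-SVP, in electronic energy, the SMD (solvation model based on density) continuum model of acetonitrile in place of the gas phase raises the barrier, counted from the reactant at its lowest located minimum, by 1.2 kcal/mol. At B3LYP-D3(BJ)/def2-SVP, in electronic energy, the SMD (solvation model based on density) continuum model of toluene in place of the gas phase moves the barrier, counted from the reactant at its lowest located minimum, by 0.6 kcal/mol: the two values count as about the same.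

How high is the barrier, then, and how much does it depend on the method? One set of structures, the saddle point and the minima on both sides as optimised at B3LYP-D3(BJ)/def2-SVP, gives a barrier in electronic energy above the minimum at the reactant end of the path in the gas phase of 28.3 kcal/mol at B3LYP-D3(BJ)/def2-SVP, 31.3 kcal/mol at B3LYP/6-31G(d), 30.4 kcal/mol at ωB97X-D/def2-SVP, 31.1 kcal/mol at ωB97X-D/def2-TZVP and 30.8 kcal/mol at ωB97M-V/def2-TZVP. The blind forecast of 37.0 kcal/mol for the barrier in electronic energy above the minimum at the reactant end of the path at ωB97M-V/def2-TZVP//B3LYP-D3(BJ)/def2-SVP in the gas phase lies 6.2 kcal/mol over the calculated value.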